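`CC[S@:9]([CH2:5][CH3:4])=[N:3]C(=O)C(F)(F)F`

Straight off the drawing: S9 carries two ethyl groups, and N3, the nitrogen on that sulfur, carries a trifluoroacetyl group, with its carbonyl carbon bonded directly to N3 and the trifluoromethyl group next to that carbon: `CC[S@:9]([CH2:5][CH3:4])=[N:3]C(=O)C(F)(F)F>>[CH2:4]=[CH2:5].CC[S:9][NH:3]C(=O)C(F)(F)F`.

The step drawn here, read from left to right, is a syn elimination of a sulfilimine over five centres, the nitrogen taking the beta hydrogen, giving an alkene and a sulfenamide.

Labels first. C5 is the methylene carbon of one ethyl group, bonded to S9, and C4 is the methyl carbon of that same group, bearing H4. H4-C4 breaks and H4-N3 forms, so H4 passes from carbon to nitrogen. C5-S9 breaks, which cuts that two-carbon unit off sulfur. C4-C5 rises to a double bond, and the unit comes away as ethene, `[CH2:4]=[CH2:5]`, with two methylene ends. The other product is `CC[S:9][NH:3]C(=O)C(F)(F)F`. In it, S9 has two neighbours, the ethyl carbon and N3, and the sulfur-nitrogen link is drawn single. N3 now has three neighbours: S9, the former H4 and the carbonyl carbon. S9 is drawn with a stereo mark in the reactant only because the labels tell its two ethyl groups apart; it is not a stereocentre, and the product has no such mark on it. No atom in the drawing carries a formal charge, on either side.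

No structure was relaxed in a solvent model: each such model acts on the gas-phase geometries as they are; barriers are heights above the reactant at its lowest located minimum; every barrier here is an electronic energy at B3LYP-D3(BJ)/def2-SVP. For this step a barrier of 25.4 kcal/mol in the gas phase stands beside one of 29.2 kcal/mol in a conductor-like polarizable continuum model of acetonitrile, and the shift is +3.8 kcal/mol. Looking at all 75 counted steps of this class, the median of the shifts is +3.2 kcal/mol, and +1.2 kcal/mol to +4.6 kcal/mol is the span of eight in ten; this step is one of the counted; it lies within that span. When a further step of the class is taken up, to get the barrier in the conductor-like model of acetonitrile, add 3.2 kcal/mol to the one in the gas phase; the margin that goes with the estimate is 2.0 kcal/mol, the farthest that the span runs from its median; that margin is on the change of medium alone; at 2.0 kcal/mol the margin is over half of the median's 3.2 kcal/mol: the rule says which way the barrier shifts rather than how far. This step's barrier by the rule is 25.4 kcal/mol plus 3.2 kcal/mol, which is 28.6 kcal/mol, beside 29.2 kcal/mol computed in the conductor-like model of acetonitrile; the gap, 0.6 kcal/mol, lies inside the margin; had nothing been added, 3.8 kcal/mol would lie between the two. B3LYP-D3(BJ)/def2-SVP puts this step's gas-phase barrier too low: on the same geometries ωB97M-V/def2-TZVP gives 36.8 kcal/mol.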